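How high a barrier would one put on this step from the drawings alone, how long are the breaking bonds at its transition state, and how close does such a forecast come?

Let us begin with what the forecaster could see, and what it could not. It had the structures and the list of bonds that change, and it saw no number of the calculation. Here is the step as drawn: `[C@H:6]1([C@@H:5]([O:4][C:8](=[O:9])C)COCC1)N1C(c2c(C1)cc(c(Cc1ccc(cc1)-n1cccn1)c2)C)=O>>[C:8](=[O:4])([OH:9])C.c1n(ncc1)-c1ccc(cc1)Cc1c(cc2c(c1)C(N([C:6]1=[CH:5]COCC1)C2)=O)C`.

Read left to right, the step is a loss of acetic acid from an acetate.

Read the reactant slowly. C5 belongs to the ring that holds the ether oxygen and carries O4 of the acetate group. Its neighbour C6 carries H6 and the amide nitrogen. Between the two sides O9-H6 forms, O4-C5 breaks and C6-H6 breaks. In the products the former H6 sits on O9 of acetic acid, C8-O9 has gone from double to single and C8-O4 from single to double, and C5 and C6 are joined by a double bond.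

The forecaster pictured O9 reaching over to take H6 from C6 and O4-C5 breaking in the same act. The forecaster argued that with no catalyst in gas phase the step would find no charge stabilisation. It reasoned that the breaking of O4-C5 would run ahead of the proton transfer and leave partial positive charge on C5. The forecaster thought the ring ether oxygen would disfavour that charge and push the barrier up. The forecaster judged that the nitrogen on C6 would withdraw electrons inductively but could also conjugate with the forming double bond. The forecaster assumed that losing the zero-point energy of the breaking bond to hydrogen would take something off the barrier. It judged that the tight cyclic transition state would cost little in entropy. The forecaster expected O4-C5 to be stretched at the saddle point and H6 to be in transfer from C6 to O9. The forecaster concluded with one figure for the barrier and one length each for O4-C5 and C6-H6.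

Now to the calculation.

The structures and energies rest on a neural network potential named OrbMol v2. The potential imitates ωB97M-V in def2-TZVPD. A small network taught on like steps at the potential's target DFT level corrected the electronic energies.

Counting starts at the starting minimum, with gas-phase free energy (1 atm, 298 K, Grimme's treatment of low modes).

The step comes out with an activation barrier of 41.6 kcal/mol. A single starting conformer lies behind the barrier.

The blind forecast of 44.0 kcal/mol for the barrier proved 2.4 kcal/mol too high.

Beside that barrier stands an energy change of 2.5 kcal/mol, from the first minimum to the last, the products staying together as one complex.

Next, the bonds themselves. Wiberg bond orders are those of GFN2-xTB. The three drawn bonds carry O9-H6 with a bond order of 0.31 in the transition state, O4-C5 with a bond order of 0.25 and C6-H6 with a bond order of 0.49. Around C8 and across the ring there are C8-O9 with a bond order of 1.40, C8-O4 with a bond order of 1.50 and C5-C6 with a bond order of 1.31.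

For the forming bond, the optimised structures have O9-H6 of length 1.37 Å in the transition state and O9-H6 at 0.98 Å at the product end.

Turn to the carbon-oxygen bond that breaks: the calculation returns O4-C5 at 1.45 Å at the start of the path and O4-C5 at 2.09 Å in the transition state.

The guess of 2.10 Å for O4-C5 turned out 0.01 Å too long.

The bond from carbon to hydrogen remains, with a C6-H6 distance of 1.09 Å at the start of the path and C6-H6 at 1.27 Å at the transition state.

The guess of 1.30 Å for C6-H6 came out 0.03 Å too long. The correction enters the electronic energy only, and the thermal terms are the potential's own.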